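Note to self: start with what sits at the reacting atoms in the reaction as drawn, `[CH3:8][OH:1].COC[C:7](c1cccc(Cl)c1)=[O:4]>>[CH2:8]=[O:1].COC[C@H:7](c1cccc(Cl)c1)[OH:4]`.

As drawn, from left to right, this step is an uncatalysed transfer of two hydrogens from an alcohol to a carbonyl group.

The alcohol is `[CH3:8][OH:1]`, methanol. C8 carries three hydrogens, H8 among them, and its one other neighbour is O1, which carries H1. So the reacting carbon of this molecule has only hydrogens and that oxygen around it.

The carbonyl partner is `COC[C:7](=[O:4])c1cccc(Cl)c1`, a ketone. C7 holds O4 by a double bond and has two carbon neighbours. One is a methylene group that carries a methoxy group, so an ether oxygen stands two bonds from C7. The other is a benzene ring with a chlorine at the meta position relative to C7. Neither C7 nor O4 bears a hydrogen in this molecule.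

Worth keeping the two hydrogens straight. H8 is bonded to C8 on the left and to C7 on the right: the H8-C8 bond breaks and the H8-C7 bond forms. H1 is bonded to O1 on the left and to O4 on the right: the O1-H1 bond breaks and the H1-O4 bond forms. Between the heavy atoms, C8-O1 rises to a double bond and C7-O4 drops to a single bond. The methoxy group, the benzene ring and its chlorine keep all their bonds, and C8 keeps its other two hydrogens.

New on the right are formaldehyde, `[CH2:8]=[O:1]`, and the secondary alcohol `COC[C@@H:7]([OH:4])c1cccc(Cl)c1`, in which C7 bears the former H8 and a hydroxyl group and is drawn with one definite configuration.

B3LYP-D3(BJ)/def2-SVP for energies, geometries and harmonic frequencies alike, ideal gases at 298.15 K and 1 atm each; in this class two molecules meet at the saddle point, and barriers count from the separated molecules.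

The Gibbs free energy of activation is the electronic barrier plus the changes in zero-point energy and thermal enthalpy, plus the entropy term, which is minus the temperature times the change in entropy.

A correction of +8.5 kcal/mol leads from 22.1 kcal/mol in electronic energy to 30.6 kcal/mol in free energy.

The entropy term alone comes to +12.4 kcal/mol: at the saddle point two molecules move as one unit, and free motion has turned into vibration.

91 reactions counted for the class: a median correction of +9.7 kcal/mol, four in five between +8.9 kcal/mol and +10.4 kcal/mol; here it lies under that range.

Adding 9.7 kcal/mol to the electronic barrier of each of these reactions gave the one in free energy to within 0.8 kcal/mol in at least four cases in five: the margin to keep.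

Here: 31.8 kcal/mol by the sum, 30.6 kcal/mol by the calculation: 1.2 kcal/mol apart, outside the margin. This step's electronic barrier is better taken from ωB97M-V/def2-TZVP, which on the same geometries gives 30.8 kcal/mol.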